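The reacting atoms of `[N:3]#[C:7][O:8][CH2:5]/[CH:4]=[CH:1]/c1ccco1` lie in one open chain, with a furan ring at one end and a cyano group on oxygen at the other. C1 carries one hydrogen and the furan ring, bonded through the ring carbon next to the ring oxygen. C4, joined to C1 by the carbon-carbon double bond, carries one hydrogen. C5 is a methylene group on C4 and bears O8, and O8 links C5 to C7. C7 is the carbon of the cyano group, and N3 is its nitrogen. Across the double bond, the furan ring and the methylene group stand trans. The furan ring has five atoms, four carbons and one oxygen, and none of its bonds is among those that change. The labelled reaction is `c1coc(/[CH:1]=[CH:4]/[CH2:5][O:8][C:7]#[N:3])c1>>c1coc([C@H:1]([N:3]=[C:7]=[O:8])[CH:4]=[CH2:5])c1`.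

In this step, N3-C1 forms and O8-C5 breaks, and the reacting atoms N3, C7, O8, C5, C4 and C1 form a ring of six atoms at the transition state. In the same step, C4-C1 drops to a single bond, while C5-C4 and C7-O8 each rise to a double bond. N3-C7, a triple bond in the reactant, is a double bond in the product.

The product is `[CH2:5]=[CH:4][C@@H:1]([N:3]=[C:7]=[O:8])c1ccco1`. Its C1 keeps the furan ring and the hydrogen and now also bears the isocyanate group, through N3, and a vinyl group, through C4. C5 is the terminal carbon of that vinyl group, and O8 is the terminal oxygen of the isocyanate group. With four different groups, C1 is a stereocentre, drawn with one configuration.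

As drawn, this reaction is a [3,3]-sigmatropic rearrangement of an allylic cyanate or thiocyanate to an isocyanate or isothiocyanate; a card of that class is counted over 46 such reactions that we have computed ourselves, each with a path that joins its two ends; all of them vary in the (E) group on the end carbon of the allyl part of the cyanate. At ωB97M-V/def2-TZVP//B3LYP-D3(BJ)/def2-SVP in the gas phase, all energies are electronic; a barrier counts from the minimum at the reactant end of the path. The card's barriers have a median of 18.0 kcal/mol; eight of ten lie between 13.1 kcal/mol and 19.0 kcal/mol. As an estimate for a member left out, the median of the others has a mean absolute error of 1.6 kcal/mol; for 76% of the members it lies within two kcal/mol. For this reaction the estimate, the median of the other members, is 18.0 kcal/mol. Calculated, the barrier is 17.7 kcal/mol. This barrier lies inside the span in which eight of ten of the card's barriers lie. At 0.3 kcal/mol too high, the estimate's miss is smaller than the card's mean error of 1.6 kcal/mol. At the saddle point, for N3-C1 the card's middle eight tenths run from 2.42 Å to 2.59 Å, the card's estimate is 2.49 Å, the calculated length 2.58 Å; for O8-C5 the card's middle eight tenths run from 2.03 Å to 2.10 Å, the card's estimate is 2.06 Å, the calculated length 2.12 Å. As judged by how far its bonds have changed, the saddle point is early.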